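`O=[C:9]1[CH2:4][C@@:7](c2cccc(Cl)c2)(C(F)(F)F)[O:8]1`

C4-C7 has to break and O8-C9 has to break, while C4-C9 rises to a double bond and C7-O8 rises to a double bond. Drawn out, the ring of `O=[C:9]1[CH2:4][C@@:7](c2cccc(Cl)c2)(C(F)(F)F)[O:8]1` comes apart into `[CH2:4]=[C:9]=O` and `[O:8]=[C:7](c1cccc(Cl)c1)C(F)(F)F`, and the ring of `CC(=O)OC[C@:7]1(C(F)(F)F)[CH2:4][C:9](=O)[O:8]1` comes apart into the same `[CH2:4]=[C:9]=O` and `CC(=O)OC[C:7](=[O:8])C(F)(F)F`. Both rings have four atoms, and both carry a trifluoromethyl group. The one group that differs sits on C7, at one end of the breaking C4-C7 bond: 3-chlorophenyl in one member, acetoxymethyl in the other.

A sceptic wants three things settled before saying anything about that swap. How high is the barrier in each member? What has happened to each breaking bond at the transition state? Where does each member end up?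

For the energies, energies are given in electronic energy at ωB97M-V/def2-TZVP//B3LYP-D3(BJ)/def2-SVP in the gas phase, unless something else is named, and a barrier is counted from the reactant at its lowest located minimum. Going from the acetoxymethyl member to the 3-chlorophenyl member raises the barrier in electronic energy above the reactant at its lowest located minimum at ωB97M-V/def2-TZVP//B3LYP-D3(BJ)/def2-SVP in the gas phase by 3.9 kcal/mol, from 54.3 kcal/mol to 58.2 kcal/mol. And what do the energies from the geometry optimisation give? The barrier in electronic energy above the reactant at its lowest located minimum at B3LYP-D3(BJ)/def2-SVP in the gas phase for the 3-chlorophenyl member, 53.1 kcal/mol, is lower than that for the acetoxymethyl member, 54.5 kcal/mol.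

Now the transition states themselves, where by bond order is meant the Wiberg bond order in the IAO basis, by charge the IAO charge, at B3LYP-D3(BJ)/def2-SVP. In the calculation, the transition state is late in both members. The bond to ask about next is the one that ends on C7, the atom bearing the group. C4-C7 at the transition state of the 3-chlorophenyl member, 2.17 Å, is longer than that bond at the transition state of the acetoxymethyl member, 1.84 Å. Then the other breaking bond has to be checked. O8-C9 at the transition state of the 3-chlorophenyl member, 1.87 Å, is shorter than that bond at the transition state of the acetoxymethyl member, 2.27 Å. How evenly do the two bonds go in each member? At the transition state of the acetoxymethyl member, C4-C7 is less advanced than O8-C9, and at the transition state of the 3-chlorophenyl member, O8-C9 and C4-C7 are about equally far along.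

Lengths are one thing; what of the charges on the four ring atoms? On the atom bearing the group, the charge on C7 at the transition state of the acetoxymethyl member, 0.28 e, and that at the transition state of the 3-chlorophenyl member, 0.29 e, are about the same. At the other end of the breaking carbon-carbon bond, the charge on C4 at the transition state of the 3-chlorophenyl member, -0.44 e, is more negative than that at the transition state of the acetoxymethyl member, -0.41 e. The oxygen of the ring comes next: the charge on O8 at the transition state of the acetoxymethyl member, -0.60 e, is more negative than that at the transition state of the 3-chlorophenyl member, -0.46 e. For its partner in the other breaking bond, the charge on C9 at the transition state of the 3-chlorophenyl member, 0.49 e, is more negative than that at the transition state of the acetoxymethyl member, 0.57 e.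

Where does the step end? The reaction energy in electronic energy between the separate, relaxed molecules of the two sides at ωB97M-V/def2-TZVP//B3LYP-D3(BJ)/def2-SVP in the gas phase for the 3-chlorophenyl member, 32.3 kcal/mol, is lower than that for the acetoxymethyl member, 36.0 kcal/mol.

Does the C4-C7 distance at the transition state go along with the barrier here?

In this pair the lower barrier in electronic energy above the reactant at its lowest located minimum at ωB97M-V/def2-TZVP//B3LYP-D3(BJ)/def2-SVP in the gas phase goes with the shorter C4-C7 distance at the transition state.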